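Student: In what order do the bonds change when this hydrazine falls apart into two pieces, and how high is the hill?

Let us begin with what stands on the reacting atoms in `[H]/[N:9]=[CH:2]/[CH:3](C)[N:1](N=C)[NH2:6]`. N1 is the middle nitrogen. It carries three things: the amino group whose nitrogen is N6, a nitrogen that is doubly bonded to a methylene end, and the saturated carbon C3. C3 bears a methyl group and is joined to C2. C2 is an imine carbon, doubly bonded to N9, and N9 holds one hydrogen of its own. H6 is one of the two hydrogens on N6.

Now compare this with the products, `[H]/[N:6]=[N:1]/N=C` and `C/[CH:3]=[CH:2]\[NH2:9]`. N9-H6 forms. H6-N6 breaks. C3-N1 breaks, and that is what divides the molecule into two fragments. N1-N6 rises to a double bond, C2-C3 rises to a double bond, and N9-C2 drops to a single bond. Count the atoms involved, H6, N6, N1, C3, C2 and N9, and you have a ring of six atoms at the transition state.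

What would one expect from the drawing alone? A forecaster who saw only the structures tried this. The forecaster reasoned that the bond from N6 to its hydrogen should be comparatively weak. It reasoned, mistakenly, that the lone pair on N1 could push into the bond to C3 and prepare it for cleavage; such a push would have to come from an adjacent atom like N6, not from N1 itself. The forecaster thought that the imine nitrogen would be a good landing site for the hydrogen, and that the new double bond between the nitrogens would be a driving force. Against this, the forecaster held that a cyclic hydrogen transfer in a neutral closed-shell molecule should still cost real energy, and from that balance it guessed its barrier. The forecaster expected hydrogen transfer and heavy-atom cleavage to be coupled in a single passage with no intermediate. Within the transfer, the forecaster expected the donor bond to lengthen ahead of the acceptor bond forming, since the hydrogen would have to leave before it could be firmly held at its new site. The forecaster judged that the barrier and the driving force should balance so that the transition state would sit midway.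

Before we walk the path, two conventions. On energies: unless something else is named, an energy here is an electronic energy at B3LYP-D3(BJ)/def2-SVP in the gas phase, and a barrier is counted from the minimum at the reactant end of the path. On the bonds: bond orders are Wiberg bond orders in the IAO basis and charges are IAO charges.

Look at the top of the hill and ask where H6 stands between its two nitrogens, and how C3-N1 is doing: at 50% of the stretch of the path in which the bonds change the electronic energy at B3LYP-D3(BJ)/def2-SVP in the gas phase is 33.3 kcal/mol above the minimum at the reactant end of the path, with N9-H6 at 1.09 Å (bond order 0.71), H6-N6 at 1.68 Å (0.20), C3-N1 at 1.85 Å (0.52). As for the location of the saddle point, the transition state comes at 51% of the stretch of the path in which the bonds change. On the position as judged by the bonds: the blind forecast that the transition state would be central does not hold: judged by how far the bond changes have come, the transition state is late.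

What about the sequence within the hydrogen transfer? The forecast that H6-N6 would change before N9-H6 along the path does not hold: along the path N9-H6 and H6-N6 change together. For the heavy-atom bond, along the path C3-N1 lags behind N9-H6. On the number of stages: the blind forecast that the path would run in one stage holds: along the path the bonds change in one stage.

Next look at the product end, where the two fragments are parting: at 99% of the stretch of the path in which the bonds change the electronic energy at B3LYP-D3(BJ)/def2-SVP in the gas phase is 24.8 kcal/mol above the minimum at the reactant end of the path, with N9-H6 at 1.03 Å (bond order 0.85), H6-N6 at 2.01 Å (0.06), C3-N1 at 2.40 Å (0.11).

That leaves the height. The calculation gives a barrier of 33.3 kcal/mol in electronic energy above the minimum at the reactant end of the path at B3LYP-D3(BJ)/def2-SVP in the gas phase. With the energy taken again on the same geometry, the calculation gives a barrier of 39.9 kcal/mol in electronic energy above the minimum at the reactant end of the path at ωB97M-V/def2-TZVP//B3LYP-D3(BJ)/def2-SVP in the gas phase. On the height: the blind forecast of 34.0 kcal/mol for the barrier in electronic energy above the minimum at the reactant end of the path at B3LYP-D3(BJ)/def2-SVP in the gas phase came out 0.7 kcal/mol too high, which counts as a hit.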